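The forecaster thought of a diene and a carbonyl group on seeing `c1ccc(O/[CH:2]=[CH:5]/[CH:7]=[CH2:1])cc1.FC[CH:8]=[O:9]>>FC[C@@H:8]1[C@H:2](Oc2ccccc2)[CH:5]=[CH:7][CH2:1][O:9]1`. As drawn, from left to right, this step is a hetero-Diels-Alder reaction of a diene with a heterodienophile. Partner A is `[CH2:1]=[CH:7]/[CH:5]=[CH:2]/Oc1ccccc1`, which bears C1, C2, C5 and C7, and partner B is `[O:9]=[CH:8]CF`, which bears C8 and O9. As drawn, partner A carries the phenoxy group on C2 and ends in a methylene group at C1. Partner B has its carbonyl group at C8-O9 and its fluoromethyl group on C8. C2-C8 and C1-O9 form and a ring of six atoms closes. C5-C7 rises to a double bond, while C2-C5, C7-C1 and C8-O9 drop to single bonds.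

How would the two ends of the diene meet the carbonyl group? The forecaster reasoned that the phenoxy oxygen would feed electron density into the diene. It reasoned that the fluoromethyl group would make C8 more electrophilic. The forecaster judged that C1 would be the most nucleophilic carbon and that C2 would carry partial positive character. C2 would then have to attack C8, and C1 would have to bond to a nucleophilic oxygen. The polarities should not reinforce the bond formation, so the forecaster expected this mismatch to push the barrier up.

What would the saddle point look like? The forecaster expected C2-C8 to lead because C8 would be the strongly electrophilic site. It reasoned that C1-O9 would lag and be the longer bond. The forecaster judged that the mismatch would keep this imbalance moderate. Both bonds should stand short of full bonds yet clear of van der Waals contact, and the forecaster concluded that the transition state would be central.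

How much energy does the step involve? Unless something else is named, an energy here is an electronic energy at ωB97M-V/def2-TZVP on geometries from B3LYP-D3(BJ)/def2-SVP in the gas phase and a barrier is counted from the separated molecules. Overall the step has a reaction energy of -25.7 kcal/mol in electronic energy between the separate, relaxed molecules of the two sides at ωB97M-V/def2-TZVP//B3LYP-D3(BJ)/def2-SVP in the gas phase. On the way there, the calculation gives a barrier that comes to 25.2 kcal/mol in electronic energy above the separated molecules at ωB97M-V/def2-TZVP//B3LYP-D3(BJ)/def2-SVP in the gas phase. The blind forecast of 31.0 kcal/mol for the barrier in electronic energy above the separated molecules at ωB97M-V/def2-TZVP//B3LYP-D3(BJ)/def2-SVP in the gas phase turned out 5.8 kcal/mol too high.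

Which orbitals of the partners stand closest in energy? Between them, the gap from the HOMO of partner B to the LUMO of partner A at B3LYP-D3(BJ)/def2-SVP, 6.5 eV, is larger than the gap from the HOMO of partner A to the LUMO of partner B at B3LYP-D3(BJ)/def2-SVP, 4.5 eV.

Where do the two new bonds stand at the saddle point? The transition state in question is the endo one, and its reacting atoms form a ring of six atoms. The path has a single stage. The optimised structure has a single imaginary frequency of 554i cm-1. On the carbon side it has a C2-C8 distance of 2.06 Å at the transition state. The forecast of 2.05 Å for C2-C8 turned out 0.01 Å too short, which counts as a hit. For the oxygen side, the same structure has a C1-O9 distance of 1.98 Å. The forecast of 2.15 Å for C1-O9 turned out 0.17 Å too long.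

What has happened to the charge at the reacting ends? For this question and the next, bond orders are Wiberg bond orders in the IAO basis and charges are IAO charges, at B3LYP-D3(BJ)/def2-SVP. The methylene end of partner A goes from a charge of -0.31 e on C1 at the reactant end of the path to a charge of -0.14 e on C1 at the transition state. The carbonyl carbon of partner B goes from a charge of 0.26 e on C8 at the reactant end of the path to a charge of 0.13 e on C8 at the transition state.

How far have the bonds come? The two new bonds show a C2-C8 bond order of 0.44 and a C1-O9 bond order of 0.40. The chain of partner A shows a C2-C5 bond order of 1.33, a C5-C7 bond order of 1.45 and a C7-C1 bond order of 1.43. The carbonyl group of partner B shows a C8-O9 bond order of 1.41. On average the two forming bonds stand at 43% of their change in bond order. The structure has a synchronicity of 0.95 at the transition state.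

Turning to the position of the saddle point along the path, the blind forecast that the transition state would be central holds: the transition state is central.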